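Which bonds have to be made and broken in `CCC[C@H:9]1[CH2:1][C:7](=O)[CH2:5]1>>CCC[CH:9]=[CH2:5].O=[C:7]=[CH2:1]`, and how high is the barrier?

As drawn, from left to right, this step is a [2+2] cycloreversion of a cyclobutanone to a ketene and an alkene.

C1-C9 and C5-C7 are the two bonds that break, and the bonds that gain order, C1-C7 and C9-C5, are already present in the reactant. That reactant, `CCC[CH:9]1[CH2:1][C:7](=O)[CH2:5]1`, is a four-membered carbon ring with C7 as its carbonyl carbon. C1 and C5 are its methylene carbons, each bonded to C7 and to C9, and C9 carries a propyl chain and one hydrogen. Breaking C1-C9 leaves C1 attached to C7, and C1-C7 rises to a double bond, which gives the ketene `[CH2:1]=[C:7]=O`. Breaking C5-C7 leaves C5 attached to C9, and C9-C5 rises to a double bond, which gives the alkene `[CH2:5]=[CH:9]CCC`, with the propyl chain on C9 and C5 as its methylene end.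

As its zero a barrier has the reactant at its lowest located minimum; every structure stays as optimised in the gas phase; a solvent model changes the energy alone; the level is B3LYP-D3(BJ)/def2-SVP throughout, and the kind of energy is electronic. This step's barrier stands at 43.2 kcal/mol in a conductor-like polarizable continuum model of acetonitrile and at 44.3 kcal/mol in the SMD (solvation model based on density) continuum model of acetonitrile: a change of +1.1 kcal/mol. Taking the 53 counted steps of the class together, the barrier shifts by a median of +1.1 kcal/mol, in eight of ten steps by +0.8 kcal/mol to +1.4 kcal/mol; this step belongs to those counted and lies within that span. Where a further step of this class comes in, its barrier in the conductor-like model of acetonitrile plus 1.1 kcal/mol stands for the one in the SMD model of acetonitrile; the margin on that is 0.3 kcal/mol (so far does the span reach from its median); no error of a continuum model is in that margin, only the spread of the shift. Put to this step, the rule gives 43.2 kcal/mol plus 1.1 kcal/mol, or 44.3 kcal/mol: to the tenth the barrier computed in the SMD model of acetonitrile; with nothing added the gap would be 1.1 kcal/mol.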